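`[CH:7]#[N+:3][CH2-:5].C[C:4]([N+](=O)[O-])=[CH2:8]>>C[C@:4]1([N+](=O)[O-])[CH:7]=[N:3][CH2:5][CH2:8]1`

`[CH:7]#[N+:3][CH2-:5].C[C:4](C=O)=[CH2:8]>>C[C@@:4]1(C=O)[CH:7]=[N:3][CH2:5][CH2:8]1`

The two reactions shown share their class: either one, taken from left to right as drawn, is a 1,3-dipolar cycloaddition of a nitrile ylide to an alkene.

The single change: a nitro group in the nitro member, a formyl group in the formyl member. On the left-hand side of each stand two molecules: the nitrile ylide, with C7 at one end, N3 in the middle and C5 at the other end, and an alkene whose C4 carries a methyl group and the changed group and is double-bonded to the methylene end C8. The right-hand side of each is one molecule with a five-membered ring. Going round it: C4, C7, N3, C5, C8. The right-hand side has two bonds that the left-hand side lacks: C7-C4 and C5-C8. No bond is gone outright; C4-C8 drops to a single bond, and the carbon-nitrogen triple bond of the ylide becomes a double bond. The changed group sits on C4 on both sides: directly on an atom whose bonds change.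

The reaction energies compared come from the single level B3LYP-D3(BJ)/def2-SVP, for the gas phase; right-hand side less left-hand side, taken between the separate, relaxed molecules of the two sides: that is either member's reaction energy; reactants and products keep the structures optimised at B3LYP-D3(BJ)/def2-SVP, where their harmonic frequencies are computed as well; which member has the lower, that is the more negative, reaction energy is said only for differences above 1.0 kcal/mol; each free energy is that of ideal gases at 1 atm and 298.15 K; a product that is one molecule has less free motion than the two reactants had, and only the free energy counts that loss of entropy.

For the reaction energy in electronic energy the calculation returns -69.9 kcal/mol for the nitro member and -64.5 kcal/mol for the formyl member; the nitro member's reaction energy is the lower of the two, by 5.4 kcal/mol.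

The reaction energies in free energy are -51.0 kcal/mol (the nitro member) and -45.9 kcal/mol (the formyl member): the nitro member is lower in reaction energy by 5.1 kcal/mol.

On paper, the formyl member's reaction forwards and the nitro member's backwards add up to an exchange, whose energy is the formyl member's reaction energy less the nitro member's.

The shifts from electronic energy to free energy are +18.9 kcal/mol (the nitro member) and +18.6 kcal/mol (the formyl member); with its sign, the difference is +5.4 kcal/mol before and +5.1 kcal/mol after the change, 0.3 kcal/mol apart.

In this class, where 328 pairs of 315 reactions are counted, the median shift of a reaction energy is 19.5 kcal/mol in size, the median change of a difference 0.5 kcal/mol; eight in ten differences change by 0.9 kcal/mol or less; for the 225 pairs that can be ranked in electronic energy, the ranking in free energy is the same in 198, reversed in none and too close to call in 27; this pair was itself counted for the class.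

For a pair of the class that was not counted, take the difference as it stands in electronic energy and use that value in free energy: eight pairs out of ten stay within 0.9 kcal/mol; the lower member stays the lower in 198 of 225 pairs that can be ranked; for a single reaction energy the median shift is 19.5 kcal/mol: at least twice a difference's 0.5 kcal/mol; agreement between the two settings is counted; the accuracy of the harmonic treatment is a separate matter.

The rule, applied to this pair, misses by 0.3 kcal/mol, within the 0.9 kcal/mol allowed; the nitro member stays the lower member, in electronic energy and in free energy.

How often such an estimate holds was counted on some computed cases of the class; for further cases it may hold less often.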